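Student: This step has one saddle point, so what number do I quote as its barrier?

Tutor: Begin with the bonds in `CO[C:6]([O:2][CH2:1][C:4](c1cccc(F)c1)=[CH2:3])=[S:7]>>CO[C:6](=[O:2])[S:7][CH2:3][C:4](c1cccc(F)c1)=[CH2:1]`: S7-C3 forms and O2-C1 breaks. C6-O2 rises to a double bond and S7-C6 drops to a single bond. At the other end of the chain, C1-C4 rises to a double bond and C4-C3 drops to a single bond. The step drawn here, read from left to right, is a concerted [3,3] rearrangement of an O-allylic thiono compound to the S-allylic thiolo compound.

Your question now splits in two. How high does the saddle point stand above the reactant, and does that height stay put when the kind of energy changes?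

Here is the convention we use: unless something else is named, an energy here is an electronic energy at ωB97M-V/def2-TZVP on geometries from B3LYP-D3(BJ)/def2-SVP in the gas phase, and a barrier is counted from the reactant at its lowest located minimum. For this step the calculation finds a barrier in electronic energy above the reactant at its lowest located minimum at ωB97M-V/def2-TZVP//B3LYP-D3(BJ)/def2-SVP in the gas phase that comes to 29.2 kcal/mol. Take that as our starting point and go through one kind of energy at a time.

Zero-point energy is the vibrational energy that a molecule keeps even at the bottom of its potential well. With that term included, the saddle point sits at a barrier in electronic energy with zero-point energy above the reactant at its lowest located minimum at ωB97M-V/def2-TZVP//B3LYP-D3(BJ)/def2-SVP in the gas phase that comes to 27.6 kcal/mol. For the shift itself, going from electronic energy to electronic energy with zero-point energy at B3LYP-D3(BJ)/def2-SVP in the gas phase lowers the barrier, counted from the reactant at its lowest located minimum, by 1.6 kcal/mol.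

Enthalpy is next in line, and with it the step has a barrier in enthalpy above the reactant at its lowest located minimum at ωB97M-V/def2-TZVP//B3LYP-D3(BJ)/def2-SVP in the gas phase that comes to 27.4 kcal/mol. For this shift, going from electronic energy to enthalpy at B3LYP-D3(BJ)/def2-SVP in the gas phase lowers the barrier, counted from the reactant at its lowest located minimum, by 1.8 kcal/mol.

Free energy comes after that. Its harmonic form gives a barrier in free energy (harmonic, 1 atm) above the reactant at its lowest located minimum at ωB97M-V/def2-TZVP//B3LYP-D3(BJ)/def2-SVP in the gas phase that comes to 28.7 kcal/mol. The treatment of the low modes is the next choice, and with it the saddle point stands at a barrier in free energy (low modes after Grimme, 1 atm) above the reactant at its lowest located minimum at ωB97M-V/def2-TZVP//B3LYP-D3(BJ)/def2-SVP in the gas phase that comes to 28.2 kcal/mol. With the other standard state, the step has a barrier in free energy (harmonic, 1 M) above the reactant at its lowest located minimum at ωB97M-V/def2-TZVP//B3LYP-D3(BJ)/def2-SVP in the gas phase that comes to 28.7 kcal/mol and a barrier in free energy (low modes after Grimme, 1 M) above the reactant at its lowest located minimum at ωB97M-V/def2-TZVP//B3LYP-D3(BJ)/def2-SVP in the gas phase that comes to 28.2 kcal/mol.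

When you quote the barrier, name its kind of energy beside it.

Where does the step lead? The step has a reaction energy of -11.6 kcal/mol in electronic energy between the minima at the two ends of the path at ωB97M-V/def2-TZVP//B3LYP-D3(BJ)/def2-SVP in the gas phase. A second method gives a reaction energy of -10.4 kcal/mol in electronic energy between the minima at the two ends of the path at B3LYP-D3(BJ)/def2-SVP in the gas phase.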